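`C[N-:6][N+:4]#[C:2]C(F)(F)F.CC(C)OC[C:8]#[CH:3]`

Look at the ends first. C2 carries the trifluoromethyl group and is triple-bonded to N4, which has the formal positive charge; N6 has the formal negative charge and carries a methyl group. In the alkyne, C3 is the terminal carbon with its hydrogen, and C8 carries a methylene joined through oxygen to an isopropyl group.

The step as drawn: `C[N-:6][N+:4]#[C:2]C(F)(F)F.CC(C)OC[C:8]#[CH:3]>>CC(C)OC[c:8]1[n:6](C)[n:4][c:2](C(F)(F)F)[cH:3]1`

The step drawn here, read from left to right, is a 1,3-dipolar cycloaddition of a nitrile imine to an alkyne.

Two bonds form, C2-C3 and N6-C8. The product ring holds C2, C3, C8, N6 and N4, so five atoms.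

The forecaster reasoned that this dipole was reactive and high in energy, and that the transition state should be early. It reasoned that the trifluoromethyl group would make C2 more electrophilic and speed the attack on C3. The forecaster reasoned that the step would trade a carbon-carbon pi bond and the weak nitrogen-nitrogen dipole system for two new bonds and the stabilisation of the ring, and that this trade should release energy.

Here the level is ωB97M-V/def2-TZVP//B3LYP-D3(BJ)/def2-SVP in the gas phase, energies are told in electronic energy and a barrier is measured from the separated molecules, save where something else is named. The calculation finds a 5.4 kcal/mol barrier above the separated molecules, in electronic energy at ωB97M-V/def2-TZVP//B3LYP-D3(BJ)/def2-SVP in the gas phase. On the height of this climb: the blind forecast of 10.0 kcal/mol for the barrier in electronic energy above the separated molecules at ωB97M-V/def2-TZVP//B3LYP-D3(BJ)/def2-SVP in the gas phase was 4.6 kcal/mol too high.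

Now up the ladder of energy kinds, same saddle point each time. First comes a 6.3 kcal/mol barrier above the separated molecules, in electronic energy with zero-point energy at ωB97M-V/def2-TZVP//B3LYP-D3(BJ)/def2-SVP in the gas phase.

The enthalpy of activation is the heat content of the saddle point minus that of the starting molecules, with vibrational and thermal terms included.

The next rung holds a 5.8 kcal/mol barrier above the separated molecules, in enthalpy at ωB97M-V/def2-TZVP//B3LYP-D3(BJ)/def2-SVP in the gas phase. Then the ladder reaches a 20.7 kcal/mol barrier above the separated molecules, in free energy (harmonic, 1 atm) at ωB97M-V/def2-TZVP//B3LYP-D3(BJ)/def2-SVP in the gas phase. The low modes get their own treatment in a 20.8 kcal/mol barrier above the separated molecules, in free energy (low modes after Grimme, 1 atm) at ωB97M-V/def2-TZVP//B3LYP-D3(BJ)/def2-SVP in the gas phase. Changing the standard state brings an 18.8 kcal/mol barrier above the separated molecules, in free energy (harmonic, 1 M) at ωB97M-V/def2-TZVP//B3LYP-D3(BJ)/def2-SVP in the gas phase. Its partner on the same footing is an 18.9 kcal/mol barrier above the separated molecules, in free energy (low modes after Grimme, 1 M) at ωB97M-V/def2-TZVP//B3LYP-D3(BJ)/def2-SVP in the gas phase.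

Where does the count start? The two partners can stand apart, or sit in the complex at the reactant end of the path.

Counted from the complex of the two partners the barrier in electronic energy at B3LYP-D3(BJ)/def2-SVP in the gas phase is 8.0 kcal/mol higher than counted from the separated molecules. One caution: in a basis of this size each partner borrows the other's basis functions once the two are close, which lowers the complex and the transition state by a few kcal/mol against the separated molecules (basis-set superposition).

Now the other zero. The climb comes out as a 10.9 kcal/mol barrier above the complex of the two partners, in electronic energy at ωB97M-V/def2-TZVP//B3LYP-D3(BJ)/def2-SVP in the gas phase. Its free-energy counterpart is a 12.6 kcal/mol barrier above the complex of the two partners, in free energy (low modes after Grimme, 1 atm) at ωB97M-V/def2-TZVP//B3LYP-D3(BJ)/def2-SVP in the gas phase.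

Last, where the step leads. The path ends with a reaction energy of -115.5 kcal/mol between the minima at the two ends of the path, in electronic energy at ωB97M-V/def2-TZVP//B3LYP-D3(BJ)/def2-SVP in the gas phase. The calculation also has a reaction energy of -112.6 kcal/mol between the minima at the two ends of the path, in electronic energy at B3LYP-D3(BJ)/def2-SVP in the gas phase. The step carries a reaction energy of -121.2 kcal/mol between the separate, relaxed molecules of the two sides, in electronic energy at ωB97M-V/def2-TZVP//B3LYP-D3(BJ)/def2-SVP in the gas phase. The blind forecast of -75.0 kcal/mol for the reaction energy in electronic energy between the separate, relaxed molecules of the two sides at ωB97M-V/def2-TZVP//B3LYP-D3(BJ)/def2-SVP in the gas phase was 46.2 kcal/mol too high.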